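Take the reaction as drawn and start with the groups on its reacting atoms: `C=[C:1](O/[C:4](C)=[CH:9]/N)[OH:6]>>C=[C:1]1O[C:4]1(C)[CH:9](N)[OH:6]`. A carbon-carbon bond forms, a carbon-oxygen bond forms, a carbon-oxygen bond breaks and a carbon-carbon double bond becomes a single bond: this step and the other members of its class, steps that start from one molecule, taken from a public data set and computed anew, share this pattern of bonds. In the steps of one class the same bonds change and the same ones share an atom; the members have at most 10 non-hydrogen atoms.

What sits on C1 in the reactant? C1 carries a methylene end through a double bond, the hydroxyl group with O6, and a bridging oxygen that links it to C4. And at the other end of that oxygen? C4 carries a methyl group and a double bond to C9, and C9 carries an amino group and one hydrogen. The reactant has no ring.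

Which bonds change, then? C1-O6 breaks and C9-O6 forms: O6 now sits on C9. C1-C4 forms, and C4-C9 drops to a single bond. At the saddle point the reacting atoms C1, C4, C9 and O6 form a ring of four atoms.

And what is new in the product? A ring of three atoms: C1, C4 and the bridging oxygen. C1 now bears C4 in place of its hydroxyl group, C4 bears C1 beside its methyl group and C9, and C9 bears the hydroxyl group beside its amino group and hydrogen.

In this class one molecule passes through the saddle point; level, geometries and harmonic frequencies: B3LYP-D3(BJ)/def2-SVP, gas phase; both barriers count from the minimum at the reactant end of the path. The energy that vibrations keep at absolute zero, the zero-point energy, differs between starting point and saddle point: that difference is added to the electronic barrier. This step has an electronic barrier of 74.5 kcal/mol; with zero-point energy it stands at 72.3 kcal/mol: a correction of -2.2 kcal/mol. 120 steps counted for the class: a median correction of -2.5 kcal/mol, four in five between -3.4 kcal/mol and -1.7 kcal/mol; this step's correction lies inside that range. For a further step of the class: its electronic barrier less 2.5 kcal/mol, margin 0.9 kcal/mol: enough in at least four of five counted steps. Tried on this step: 74.5 kcal/mol with 2.5 kcal/mol taken off comes to 72.0 kcal/mol; the calculation gives 72.3 kcal/mol: 0.3 kcal/mol off, inside the margin.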